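How far along its path does the saddle point of this step lie, how does that go with the reaction energy, and does this step go with its class?

At the reactant end of the path, before any bond has started to change, two molecules are present, each with the bonds it has as drawn. They are `C/[N:7]=[N+:4](\C)[N-:8]c1ccccc1Cl` and `Br[C:5]#[CH:6]`. The step as drawn is `C/[N:7]=[N+:4](\C)[N-:8]c1ccccc1Cl.Br[C:5]#[CH:6]>>C[N:7]1[N:4](C)[N:8](c2ccccc2Cl)[C:5](Br)=[CH:6]1`. As drawn, from left to right, this step is a 1,3-dipolar cycloaddition of an azimine to an alkyne.

The azimine is a chain of three nitrogen atoms, N7, N4 and N8, with N4 in the middle. N7 carries a methyl group and is joined to N4 by a double bond. N4 carries a second methyl group and the formal positive charge. N8 carries the formal negative charge and an aryl group, a phenyl ring with a chlorine atom on the ring carbon next to the one bonded to N8. The alkyne has a triple bond between C5 and C6; C5 carries a bromine atom and C6 a hydrogen atom.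

Read from these structures, the step joins the two ends of the nitrogen chain to the two ends of the alkyne. N7-C6 forms, between the methyl-bearing end of the chain and the hydrogen-bearing carbon. N8-C5 forms, between the aryl-bearing end of the chain and the bromine-bearing carbon. Those are the two new bonds, and no bond breaks as drawn. N7-N4 drops to a single bond, and C6-C5 drops to a double bond. N4-N8 is drawn as a single bond in both structures.

The product, `C[N:7]1[CH:6]=[C:5](Br)[N:8](c2ccccc2Cl)[N:4]1C`, is a five-membered ring with three nitrogen atoms in a row and two carbon atoms. Every group stays where it stood: methyl groups on N7 and N4, the aryl group on N8, bromine on C5, hydrogen on C6. The drawn product carries no formal charges on N4 and N8. At the saddle point the reacting atoms form a ring of five atoms.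

A bond's progress is the share made of its change in Wiberg bond order from end to end of the path; the energies, electronic, in the gas phase, at B3LYP-D3(BJ)/def2-SVP, count from the complex of the two partners. 17.5 kcal/mol is the barrier, -51.2 kcal/mol the reaction energy. The saddle point in numbers: N7-C6 2.05 Å (bond order 0.38) and N8-C5 2.20 Å (bond order 0.30). The 158 steps of its class, computed alike, have a median of 30% for how far the two forming bonds have come at the saddle point, and eight of ten lie between 28% and 32%; here it is 32% on the mean: this step lies at the upper edge of that span, within a point of its end. Up to a reaction energy of -51.5 kcal/mol, their median, these steps make up the more downhill half, with saddle points at a median of 29%; the other half at 30%: within a point of each other: in this class the two halves do not part; this step is of the less downhill half. Three classes, computed alike and ordered by their median reaction energies, each with that median and, behind it, the median of how far the bonds have come at its saddle points: this step's class, 158 steps: -51.5 kcal/mol, 30%; a [2+2] cycloaddition of two ketenes to a 4-alkylidene beta-lactone (the diketene type), 251 steps: -30.8 kcal/mol, 33%; a loss of carbon monoxide from a furan-2,3-dione to an alpha-oxoketene, 158 steps: +18.8 kcal/mol, 69%. On a next step of this step's class allow for 2 points to either side of the class's median: eight of ten or more of its steps lie within that.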